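`C=[C:1]([C:5]#N)[CH:9](N)[NH:2]N`

N2-C5 forms, while C1-C5 breaks and C9-N2 breaks. That is the whole list of bonds made and cut in `C=[C:1]([C:5]#N)[CH:9](N)[NH:2]N>>C=[C:1]=[CH:9]N.N#[C:5][NH:2]N`.

What do these changes do to the molecule? In the reactant `C=[C:1]([C:5]#N)[CH:9](N)[NH:2]N`, C1 carries a methylene end, the cyano group through C5, and C9. C9 in turn holds an amino group and the hydrazine nitrogen N2. The cyano carbon C5 passes from C1 to N2, and N2 leaves C9. Two fragments result: `C=[C:1]=[CH:9]N`, in which C9-C1 rises to a double bond, and `N#[C:5][NH:2]N`, in which N2 bears the cyano group.

Which atoms take part at the saddle point? C1, C5, N2 and C9 are the reacting atoms, and there they form a ring of four atoms.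

How are the energies counted? The saddle point and the minima on both sides of it were optimised at B3LYP-D3(BJ)/def2-SVP, and every other level is a single point on those geometries. Throughout, energies are given in electronic energy at B3LYP-D3(BJ)/def2-SVP in the gas phase, unless something else is named, and a barrier is counted from the minimum at the reactant end of the path.

How high is the climb at the geometry's own level? The saddle point stands behind a barrier in electronic energy above the minimum at the reactant end of the path at B3LYP-D3(BJ)/def2-SVP in the gas phase that comes to 60.7 kcal/mol. Where does the product end lie? The path closes with a reaction energy of 31.7 kcal/mol in electronic energy between the minima at the two ends of the path at B3LYP-D3(BJ)/def2-SVP in the gas phase.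

What does the next level in line give on the same structures? The single points yield a barrier in electronic energy above the minimum at the reactant end of the path at M06-2X/def2-TZVP//B3LYP-D3(BJ)/def2-SVP in the gas phase that comes to 70.0 kcal/mol. Against the geometry's own level, in electronic energy in the gas phase, the change from B3LYP-D3(BJ)/def2-SVP to M06-2X/def2-TZVP//B3LYP-D3(BJ)/def2-SVP raises the barrier, counted from the minimum at the reactant end of the path, by 9.3 kcal/mol. For the two ends of the path the result is a reaction energy of 33.6 kcal/mol in electronic energy between the minima at the two ends of the path at M06-2X/def2-TZVP//B3LYP-D3(BJ)/def2-SVP in the gas phase.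

And the third level? Here the step has a barrier in electronic energy above the minimum at the reactant end of the path at ωB97M-V/def2-TZVP//B3LYP-D3(BJ)/def2-SVP in the gas phase that comes to 68.6 kcal/mol. The fragments come out with a reaction energy of 34.6 kcal/mol in electronic energy between the minima at the two ends of the path at ωB97M-V/def2-TZVP//B3LYP-D3(BJ)/def2-SVP in the gas phase. How far is this barrier from that of the optimisation level? In electronic energy in the gas phase, the change from B3LYP-D3(BJ)/def2-SVP to ωB97M-V/def2-TZVP//B3LYP-D3(BJ)/def2-SVP raises the barrier, counted from the minimum at the reactant end of the path, by 7.9 kcal/mol.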